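What happens to the bonds in `CC(C)(C)[S@@:5](=[O:8])[S:4][CH2:1]c1ccccc1>>CC(C)(C)[S:5][OH:8].c1ccc([CH:1]=[S:4])cc1`, and how high is the barrier of this step?

H1-O8 has to form, while H1-C1 and S4-S5 have to break. As drawn, from left to right, this step is a syn elimination of a thiosulfinate over five centres, giving a thiocarbonyl compound and a sulfenic acid. The reactant carries a tert-butyl group on S5, which is a stereocentre as drawn. S5 also holds O8 through a double bond and S4 through a single bond, giving a chain of O8, S5, S4 and C1. C1 is a methylene carbon bearing a phenyl group, H1 and one further hydrogen, and O8 bears no hydrogen at all. At the saddle point the reacting atoms H1, C1, S4, S5 and O8 form a ring of five atoms. Two molecules come out of the step. In `[S:4]=[CH:1]c1ccccc1`, C1-S4 rises to a double bond, and C1 now bears the phenyl group and one hydrogen. In `CC(C)(C)[S:5][OH:8]`, S5-O8 drops to a single bond, O8 now bears the former H1, and S5 bears the tert-butyl group and O8.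

Counted from the reactant at its lowest located minimum: electronic energies, gas phase, geometries from B3LYP-D3(BJ)/def2-SVP throughout. At B3LYP/def2-SVP this step's barrier is 14.2 kcal/mol, at B3LYP-D3(BJ)/def2-SVP 14.8 kcal/mol: a move by +0.6 kcal/mol. Computed alike, 96 steps of its class show a median move of +0.7 kcal/mol; eight of ten of those steps lie between +0.1 kcal/mol and +1.9 kcal/mol: this step lies inside that span. The allowance is larger than the size of the class's median move, +0.7 kcal/mol, and carries more weight; for a next step of this class computed alike, add the class's median to its barrier at B3LYP/def2-SVP and allow 1.2 kcal/mol either way for the barrier at B3LYP-D3(BJ)/def2-SVP: it held in eight of ten or more of these steps. Left as it stands, this step's 14.2 kcal/mol at B3LYP/def2-SVP lies 0.6 kcal/mol from its barrier at B3LYP-D3(BJ)/def2-SVP; with the median added the sum reads 14.9 kcal/mol and misses by 0.1 kcal/mol: within the allowance. This step is itself among the 96 steps counted. The def2-SVP basis is too small for the bonds of oxidised sulfur. On the same geometries the more reliable ωB97M-V/def2-TZVP gives this step a barrier of 24.9 kcal/mol.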